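`C[Si](C)(C)C/[N:1]=[C:4](\C)[N:8]=[N+:3]=[N-:5]`

How far does the barrier of this ring closure differ from one level of theory to another?

Take the bond that has to be made, N1-N5, in the step `C[Si](C)(C)C/[N:1]=[C:4](\C)[N:8]=[N+:3]=[N-:5]>>C[Si](C)(C)C[n:1]1[c:4](C)[n:8][n:3][n:5]1`. On the left the molecule is open: N1 carries the trimethylsilylmethyl group and is drawn double to C4, C4 carries a methyl group, and N8 on C4 starts the chain of three nitrogens N8, N3, N5, with N5 at its free end. N1-N5 forms between N1 and that free end, and no bond breaks as drawn. Around the new bond, C4-N8 gains double-bond character, and N1-C4 and N3-N8 each drop to a single bond. The product on the right holds a five-membered ring of four nitrogens and one carbon, with the methyl group and the trimethylsilylmethyl group on their atoms.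

The step drawn here, read from left to right, is an azide-tetrazole ring closure.

So much can be read from the drawing. A height needs a calculation. The saddle point of this closure and the minima on both sides were optimised at B3LYP-D3(BJ)/def2-SVP, the geometry's own level. The levels ωB97M-V/def2-TZVP and ωB97X-D/6-311+G(d,p) are single points on those geometries. Two questions are open. What does going to the first of these do to the barrier? And what does going to the second do?

Let us fix the convention: unless something else is named, an energy here is an electronic energy at B3LYP-D3(BJ)/def2-SVP in the gas phase, and a barrier is counted from the reactant at its lowest located minimum.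

Take the shifts before the barriers themselves. For the first single point, in electronic energy in the gas phase, the change from B3LYP-D3(BJ)/def2-SVP to ωB97M-V/def2-TZVP//B3LYP-D3(BJ)/def2-SVP moves the barrier, counted from the reactant at its lowest located minimum, by 0.3 kcal/mol, which counts as about the same. For the second, in electronic energy in the gas phase, the change from B3LYP-D3(BJ)/def2-SVP to ωB97X-D/6-311+G(d,p)//B3LYP-D3(BJ)/def2-SVP moves the barrier, counted from the reactant at its lowest located minimum, by 0.6 kcal/mol, which counts as about the same.

Now the barriers, in the same order, beginning where the geometries were found. The closure has a barrier in electronic energy above the reactant at its lowest located minimum at B3LYP-D3(BJ)/def2-SVP in the gas phase that comes to 13.4 kcal/mol. With the first single point, it has a barrier in electronic energy above the reactant at its lowest located minimum at ωB97M-V/def2-TZVP//B3LYP-D3(BJ)/def2-SVP in the gas phase that comes to 13.7 kcal/mol. The second single point assigns it a barrier in electronic energy above the reactant at its lowest located minimum at ωB97X-D/6-311+G(d,p)//B3LYP-D3(BJ)/def2-SVP in the gas phase that comes to 14.0 kcal/mol.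

What of the two ends of the step, the open form and the ring? Starting again at the geometry's own level, the step has a reaction energy in electronic energy between the separate, relaxed molecules of the two sides at B3LYP-D3(BJ)/def2-SVP in the gas phase that comes to -16.9 kcal/mol. Next comes a reaction energy in electronic energy between the separate, relaxed molecules of the two sides at ωB97M-V/def2-TZVP//B3LYP-D3(BJ)/def2-SVP in the gas phase that comes to -23.1 kcal/mol. The same step carries a reaction energy in electronic energy between the separate, relaxed molecules of the two sides at ωB97X-D/6-311+G(d,p)//B3LYP-D3(BJ)/def2-SVP in the gas phase that comes to -22.3 kcal/mol.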